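Let us read the board: `Br/[CH:8]=[CH:1]/[CH:4]=[CH2:5].CC(=O)/[CH:9]=[CH:7]/C(F)(F)F>>CC(=O)[C@@H:9]1[C@H:8](Br)[CH:1]=[CH:4][CH2:5][C@H:7]1C(F)(F)F`. Bromine sits on C8, at one end of the chain C8, C1, C4, C5, and C5 is a methylene end. The acetyl group sits on C9 and the trifluoromethyl group on C7, and those two carbons share a double bond. We see C5-C7 and C8-C9 as the two new bonds, and they close a ring of six atoms. C4-C1 rises to a double bond, while C1-C8, C5-C4 and C7-C9 each drop to a single bond.

The step drawn here, read from left to right, is a Diels-Alder reaction.

What did the structures alone suggest? The forecaster judged that the ketone and the trifluoromethyl group should make the alkene strongly electron poor. It thought the bromine should activate the diene only weakly. The forecaster concluded that the barrier should reflect a weakly activated diene meeting an activated dienophile. The forecaster reasoned that trading two pi bonds for two sigma bonds should make the reaction energy strongly negative.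

How high is the climb? We fix our terms on the board: the level is ωB97M-V/def2-TZVP//B3LYP-D3(BJ)/def2-SVP in the gas phase, the energies are given in electronic energy and a barrier is counted from the separated molecules, unless something else is named. The calculation gives a barrier that comes to 13.0 kcal/mol in electronic energy above the separated molecules at ωB97M-V/def2-TZVP//B3LYP-D3(BJ)/def2-SVP in the gas phase. The blind forecast of 19.5 kcal/mol for the barrier in electronic energy above the separated molecules at ωB97M-V/def2-TZVP//B3LYP-D3(BJ)/def2-SVP in the gas phase was 6.5 kcal/mol too high.

Now we walk through the kinds of energy. Zero-point energy is the vibrational energy that a molecule keeps in its lowest vibrational state. Our next entry is a barrier that comes to 14.9 kcal/mol in electronic energy with zero-point energy above the separated molecules at ωB97M-V/def2-TZVP//B3LYP-D3(BJ)/def2-SVP in the gas phase. Enthalpy brings us to a barrier that comes to 14.0 kcal/mol in enthalpy above the separated molecules at ωB97M-V/def2-TZVP//B3LYP-D3(BJ)/def2-SVP in the gas phase. For free energy we reach a barrier that comes to 29.2 kcal/mol in free energy (harmonic, 1 atm) above the separated molecules at ωB97M-V/def2-TZVP//B3LYP-D3(BJ)/def2-SVP in the gas phase. Treating the low modes after Grimme, we write down a barrier that comes to 29.8 kcal/mol in free energy (low modes after Grimme, 1 atm) above the separated molecules at ωB97M-V/def2-TZVP//B3LYP-D3(BJ)/def2-SVP in the gas phase. The standard state comes next, and the harmonic treatment shows a barrier that comes to 27.3 kcal/mol in free energy (harmonic, 1 M) above the separated molecules at ωB97M-V/def2-TZVP//B3LYP-D3(BJ)/def2-SVP in the gas phase. On that standard state, the treatment after Grimme shows a barrier that comes to 27.9 kcal/mol in free energy (low modes after Grimme, 1 M) above the separated molecules at ωB97M-V/def2-TZVP//B3LYP-D3(BJ)/def2-SVP in the gas phase.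

Every count so far starts from the separated molecules. What happens if we start from the complex of the two partners? There we have a barrier that comes to 16.6 kcal/mol in electronic energy above the complex of the two partners at ωB97M-V/def2-TZVP//B3LYP-D3(BJ)/def2-SVP in the gas phase. In free energy, the same zero brings a barrier that comes to 21.0 kcal/mol in free energy (harmonic, 1 atm) above the complex of the two partners at ωB97M-V/def2-TZVP//B3LYP-D3(BJ)/def2-SVP in the gas phase. How far apart do the two zeros lie? Counted from the complex of the two partners the barrier in electronic energy at B3LYP-D3(BJ)/def2-SVP in the gas phase is 6.3 kcal/mol higher than counted from the separated molecules. One caution: in a basis of this size each partner borrows the other's basis functions once the two are close, which lowers the complex and the transition state by a few kcal/mol against the separated molecules (basis-set superposition).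

Where does the step lead? The path ends with a -43.9 kcal/mol reaction energy in electronic energy between the minima at the two ends of the path at ωB97M-V/def2-TZVP//B3LYP-D3(BJ)/def2-SVP in the gas phase. We also note a -41.4 kcal/mol reaction energy in electronic energy between the minima at the two ends of the path at B3LYP-D3(BJ)/def2-SVP in the gas phase. The two sides show a -47.5 kcal/mol reaction energy in electronic energy between the separate, relaxed molecules of the two sides at ωB97M-V/def2-TZVP//B3LYP-D3(BJ)/def2-SVP in the gas phase. The blind forecast of -37.0 kcal/mol for the reaction energy in electronic energy between the separate, relaxed molecules of the two sides at ωB97M-V/def2-TZVP//B3LYP-D3(BJ)/def2-SVP in the gas phase was 10.5 kcal/mol too high.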